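In the step `N/[N:7]=[CH:3]\[C:4](N)=[CH:8]\O>>N[N:7]1[CH:3]=[C:4](N)[CH:8]1O`, the reacting atoms carry an amino group on N7, an amino group on C4 and a hydroxyl group on C8, while C3 and C8 each bear one hydrogen. Steps of two public data sets, computed anew, with the same pattern of forming, breaking and order-changing bonds between the same elements make up its class.

The reactant, `N/[N:7]=[CH:3]\[C:4](N)=[CH:8]\O`, is an open chain of the four reacting atoms in the sequence N7, C3, C4, C8. N7 is doubly bonded to C3, C3 is singly bonded to C4, and C4 is doubly bonded to C8. The carbon-nitrogen double bond, with its amino group on N7, belongs to a hydrazone unit. The carbon-carbon double bond has an amino group at one end, on C4, and a hydroxyl group at the other, on C8. The chain therefore has N7 and C8 as its two ends, and each end bears one heteroatom substituent. Neither the reactant nor the product carries a formal charge.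

In this step the two ends of the chain are joined: the new bond C8-N7 forms. C4-C8 drops to a single bond, C3-N7 drops to a single bond, and C4-C3 rises to a double bond. No bond breaks, and every hydrogen stays on its atom. At the saddle point the reacting atoms form a ring of four atoms.

What is new in the product, `N[C:4]1=[CH:3][N:7](N)[CH:8]1O`, is a four-membered ring. N7 now bears three single bonds, one of them to its amino group, and C8 is a saturated ring carbon with its hydroxyl group and one hydrogen.

On geometries from B3LYP-D3(BJ)/def2-SVP throughout: electronic energies in the gas phase, with barriers from the minimum at the reactant end of the path. -0.4 kcal/mol: by so much this step's barrier moves from B3LYP/def2-SVP, 55.2 kcal/mol, to B3LYP-D3(BJ)/def2-SVP, 54.8 kcal/mol. Its class, 261 steps computed alike, has a median of -0.1 kcal/mol for that change, with eight of ten from -0.7 kcal/mol to +0.4 kcal/mol: this step lies inside that span. Between B3LYP/def2-SVP and B3LYP-D3(BJ)/def2-SVP the class's median move is small, -0.1 kcal/mol: on a next step of this class computed alike it is the allowance that counts: 0.6 kcal/mol around the barrier at B3LYP/def2-SVP with the median added, as in eight of ten or more of these steps. For this step the sum is 55.1 kcal/mol and the barrier at B3LYP-D3(BJ)/def2-SVP 54.8 kcal/mol: 0.3 kcal/mol apart, within the allowance; without the median added the miss is 0.4 kcal/mol; this step is itself among the 261 steps counted.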